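What happens in this step, and how firmly can I quote a barrier for it?

Let us take it slowly and start with what the drawing shows, the groups on and next to the reacting atoms: `C[N+:9]([CH-:1][C:7](C(F)F)=[CH2:5])=[CH2:3]>>C[N:9]1[CH:1]=[C:7](C(F)F)[CH2:5][CH2:3]1`.

The step drawn here, read from left to right, is a 1,5-electrocyclisation of a C-vinyl azomethine ylide.

Now walk along the chain of reacting atoms, which runs C3, N9, C1, C7, C5. Both of its ends are methylene groups: C3 is attached to N9, and C5 is attached to C7. Neither end carries a substituent. N9 holds the formal positive charge, and beside its bonds to C3 and C1 it bears a methyl group. The N9-C3 bond is drawn double. C1, its neighbour, holds the formal negative charge and has one hydrogen, with single bonds to N9 and to C7. C7 is the one carbon of the chain with a group on it other than hydrogen: it bears a difluoromethyl group, a carbon with one hydrogen and two fluorines. The C7-C5 bond is drawn double. The two drawn double bonds therefore stand on either side of C1, and the molecule as a whole is neutral, with its two opposite charges on neighbouring atoms.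

Now take the changes one at a time. Four bonds change. C3-C5 forms, a new bond that joins the two methylene ends. N9-C3 drops to a single bond. C7-C5 drops to a single bond. C1-C7 rises to a double bond. No atom leaves and none is added, so reactant and product are isomers.

What is new in the product, `C[N:9]1[CH:1]=[C:7](C(F)F)[CH2:5][CH2:3]1`, is a five-membered ring of N9, C1, C7, C5 and C3, with a double bond between C1 and C7 and no formal charges.

On geometries from B3LYP-D3(BJ)/def2-SVP throughout: electronic energies in the gas phase, with barriers from the reactant at its lowest located minimum.

At B3LYP-D3(BJ)/def2-SVP this step's barrier is 10.1 kcal/mol, at B3LYP-D3(BJ)/def2-TZVP 11.3 kcal/mol: a move by +1.2 kcal/mol.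

The 93 steps of its class computed alike show +0.5 kcal/mol in the median for that change, eight of ten between +0.3 kcal/mol and +1.0 kcal/mol: this step lies over the upper end of that span.

The class's median move, +0.5 kcal/mol, is small: what counts on a next step of this class computed alike is the allowance: the barrier at B3LYP-D3(BJ)/def2-SVP with the median added came within 0.5 kcal/mol of the barrier at B3LYP-D3(BJ)/def2-TZVP in eight of ten or more of these steps.

On this step itself 10.1 kcal/mol with the median added gives 10.6 kcal/mol, 0.7 kcal/mol from the 11.3 kcal/mol at B3LYP-D3(BJ)/def2-TZVP: outside that allowance; taken as it is, the barrier at B3LYP-D3(BJ)/def2-SVP misses that at B3LYP-D3(BJ)/def2-TZVP by 1.2 kcal/mol; this step is itself among the 93 steps counted.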